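What does the barrier of this step come to in two kinds of calculation, and what do I allow for on a next step of its kind?

Let us begin with the groups on the reacting atoms, and read them off the drawn reaction: `COC(=O)[C:8]#[N+:5][S-:6].CS[CH:1]=[CH2:7]>>COC(=O)[C:8]1=[N:5][S:6][CH2:7][C@@H:1]1SC`. The step drawn here, read from left to right, is a 1,3-dipolar cycloaddition of a nitrile sulfide to an alkene.

Take the nitrile sulfide, `COC(=O)[C:8]#[N+:5][S-:6]`. C8 carries a methyl ester group, attached through the ester's carbonyl carbon, and C8 bears no hydrogen. A triple bond joins C8 to N5, which has a formal positive charge, and N5 is bonded to S6, which has a formal negative charge and carries nothing further.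

Now the alkene, `CS[CH:1]=[CH2:7]`. Its double bond is C1-C7. C1 carries one hydrogen and a methylthio group, attached through that group's sulfur. This sulfur is a different atom from S6, and its bonds stay as drawn. C7 is a methylene end with two hydrogens and no other group.

Two bonds form in this step. C8-C1 is a new bond between the ester-bearing carbon and the carbon with the methylthio group. S6-C7 is a new bond between the sulfur end of the nitrile sulfide and the methylene end of the alkene. In the same step, C8-N5 drops to a double bond and C1-C7 drops to a single bond.

What is new in the product, `COC(=O)[C:8]1=[N:5][S:6][CH2:7][C@@H:1]1SC`, is a five-membered ring of C8, N5, S6, C7 and C1. N5 and S6 now stand uncharged. C8 bears the ester group, C1 bears the methylthio group and its hydrogen as a stereocentre, and C7 is a ring methylene on S6.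

Counted from the complex of the two partners: electronic energies, gas phase, geometries from B3LYP-D3(BJ)/def2-SVP throughout. From the separated molecules this step's barrier at B3LYP/def2-SVP reads 11.0 kcal/mol; they first bind to a complex 2.6 kcal/mol below them, and from that complex the barriers here are counted. The depth of the complex is no sharp number here: in a double-zeta basis close partners borrow each other's basis functions, and that lowers both the complex and the transition state by a few kcal/mol against the separated molecules. This step's barrier reads 13.6 kcal/mol at B3LYP/def2-SVP and 11.8 kcal/mol at B3LYP-D3(BJ)/def2-SVP, a move by -1.8 kcal/mol. Eight of ten of the 667 steps of its class computed alike show a move between -3.8 kcal/mol and -1.2 kcal/mol, with a median of -2.7 kcal/mol: this step lies inside that span. What to allow for on a next step of this class computed alike: 1.5 kcal/mol around the barrier at B3LYP/def2-SVP with the class's median added, as in eight of ten or more of these steps. On this step itself 13.6 kcal/mol with the median added gives 10.9 kcal/mol, 0.9 kcal/mol from the 11.8 kcal/mol at B3LYP-D3(BJ)/def2-SVP: within that allowance; taken as it is, the barrier at B3LYP/def2-SVP misses that at B3LYP-D3(BJ)/def2-SVP by 1.8 kcal/mol; this step is one of the 667 steps counted.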